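`C[C:1]1=[CH:7][CH:2]=[C:9](c2ccccc2F)[CH2:4][S:6](=O)(=O)[CH2:3]1`

Take the ring as drawn. It has seven atoms. S6 carries two oxygens and is bonded to two methylene carbons, C3 and C4. C3 is joined to C1, which bears a methyl group. C4 is joined to C9, which bears a fluorophenyl ring. Between C1 and C9 you see C7 and C2, with C1 double-bonded to C7 and C2 double-bonded to C9.

Here is the step as drawn: `C[C:1]1=[CH:7][CH:2]=[C:9](c2ccccc2F)[CH2:4][S:6](=O)(=O)[CH2:3]1>>C[C:1](/[CH:7]=[CH:2]\[C:9](c1ccccc1F)=[CH2:4])=[CH2:3].O=[S:6]=O`. As drawn, from left to right, this step is a cheletropic loss of sulfur dioxide from a 2,7-dihydrothiepine 1,1-dioxide to a hexa-1,3,5-triene whose middle double bond is cis along the chain.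

Two bonds break: C4-S6 and C3-S6. C1-C3, C4-C9 and C2-C7 each rises to a double bond. C9-C2 and C7-C1 each drops to a single bond.

What would you expect from these structures? The forecaster reasoned that the two bonds should differ. It argued that electron density building up at C4 would spread into the aryl ring (a mistake: that ring sits on C9, the middle carbon of an allyl unit, so the density can spread along the diene but not into the aryl ring), whereas a methyl group near C3 could give only weak help. It expected C4-S6 to change before C3-S6. The forecaster reasoned that both bonds would still break in one stage through a single transition state. It judged that this transition state should sit about midway. It thought that the conjugated triene and a very good leaving fragment should make the barrier easy to cross.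

Now follow the path. Energies are given in electronic energy at B3LYP-D3(BJ)/def2-SVP in the gas phase, unless something else is named, and a barrier is counted from the minimum at the reactant end of the path. The bond orders are of Wiberg's kind, in the IAO basis and the charges are IAO charges. Keep your eye on S6 and its two carbons: at 2% of the stretch of the path in which the bonds change the electronic energy at B3LYP-D3(BJ)/def2-SVP in the gas phase is 6.6 kcal/mol above the minimum at the reactant end of the path, with C4-S6 at 1.84 Å (bond order 0.72), C3-S6 at 1.94 Å (0.66).

Do the two carbon-sulfur bonds go together or one after the other? The blind forecast that C4-S6 would change before C3-S6 along the path does not hold: along the path C3-S6 changes before C4-S6. C3-S6 reaches half of its change at 36% of the stretch of the path in which the bonds change, and C4-S6 reaches half of its change at 53% of that stretch.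

Now look at S6 again: at 50% of the stretch of the path in which the bonds change the electronic energy at B3LYP-D3(BJ)/def2-SVP in the gas phase is 22.0 kcal/mol above the minimum at the reactant end of the path, with C4-S6 at 2.13 Å (bond order 0.43), C3-S6 at 2.49 Å (0.22).

The point at 50% of that stretch is not the path's end: its energy stands 9.1 kcal/mol above the minimum at the product end of the path. The calculation gives a reaction energy of 12.9 kcal/mol in electronic energy between the minima at the two ends of the path at B3LYP-D3(BJ)/def2-SVP in the gas phase.

Where does the transition state lie? The transition state comes at 53% of the stretch of the path in which the bonds change. How far have the two bonds come there? At the transition state, C4-S6 is less advanced than C3-S6. As for its place on the path, the blind forecast that the transition state would be central does not hold: judged by how far the bond changes have come at the transition state, 62% on average (under 40% early, over 60% late), the transition state is late; the per cent of the stretch says where it lies on the way, which is another measure. Turning to the shape of the path, the blind forecast that the path would run in one stage does not hold: the path runs in two stages through a single transition state, with no minimum between them.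

How high is the climb? Here you find a barrier of 38.8 kcal/mol in electronic energy above the minimum at the reactant end of the path at ωB97M-V/def2-TZVP//B3LYP-D3(BJ)/def2-SVP in the gas phase. Beside it stands a barrier of 22.2 kcal/mol in electronic energy above the minimum at the reactant end of the path at B3LYP-D3(BJ)/def2-SVP in the gas phase. The blind forecast of 28.0 kcal/mol for the barrier in electronic energy above the minimum at the reactant end of the path at B3LYP-D3(BJ)/def2-SVP in the gas phase lies 5.8 kcal/mol over the calculated value. B3LYP-D3(BJ)/def2-SVP puts this step's reaction energy too low: on the same geometries ωB97M-V/def2-TZVP gives +23.1 kcal/mol.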